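`O=c1o[cH:2][cH:7][cH:6][cH:8]1.[CH:1]#[CH:5]`

The two reactions differ in one group: the substituent on C1 of the triple bond is a hydrogen in `[CH:1]#[CH:5]` and a dimethoxyboryl group in `COB(OC)[C:1]#[CH:5]`. Everything else stays as it is. The partner in both reactions is `O=c1o[cH:2][cH:7][cH:6][cH:8]1`, a six-membered ring. Its carbons C2, C7, C6 and C8 form a chain between the ring oxygen, attached to C2, and the carbonyl carbon, attached to C8. The hydrogen member runs as `O=c1o[cH:2][cH:7][cH:6][cH:8]1.[CH:1]#[CH:5]>>O=C1O[C@H:2]2[CH:7]=[CH:6][C@@H:8]1[CH:1]=[CH:5]2`, and the dimethoxyboryl member as `O=c1o[cH:2][cH:7][cH:6][cH:8]1.COB(OC)[C:1]#[CH:5]>>COB(OC)[C:1]1=[CH:5][C@@H:2]2OC(=O)[C@H:8]1[CH:6]=[CH:7]2`. Two bonds form, C8-C1 and C2-C5, and a new ring closes across C8 and C2, with the carbonyl group and the ring oxygen left as a bridge. In the drawn products C6-C7 rises to a double bond, C1-C5 drops from a triple to a double bond, and C2-C7 and C6-C8 drop to single bonds. The varied group thus sits directly on an atom that gains a bond, while C5, at the other end of the triple bond, bears a hydrogen in both members. What does this group do to the barrier? And what does it do to each of the two new bonds at the transition state?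

Unless something else is named, barriers are counted from the separated molecules and given in electronic energy, in the gas phase, at ωB97M-V/def2-TZVP//B3LYP-D3(BJ)/def2-SVP. In the calculation, from the hydrogen member to the dimethoxyboryl member the barrier in electronic energy above the separated molecules at ωB97M-V/def2-TZVP//B3LYP-D3(BJ)/def2-SVP in the gas phase goes down by 3.4 kcal/mol, from 23.3 kcal/mol to 19.9 kcal/mol.

Now the two transition states, one bond at a time. By bond order is meant the Wiberg bond order in the IAO basis, by charge the IAO charge, at B3LYP-D3(BJ)/def2-SVP. The group stands on C1. The bond to look at next is C8-C1. How long is it in each member? C8-C1 at the transition state of the hydrogen member, 2.27 Å, is shorter than that bond at the transition state of the dimethoxyboryl member, 2.48 Å. The other new bond joins C5 to C2, at the end of the triple bond that carries no group. For this bond, C2-C5 at the transition state of the dimethoxyboryl member, 2.00 Å, is shorter than that bond at the transition state of the hydrogen member, 2.18 Å. Each member can then be read on its own. C2-C5 at the transition state of the hydrogen member, 2.18 Å, is shorter than C8-C1, 2.27 Å. C2-C5 at the transition state of the dimethoxyboryl member, 2.00 Å, is shorter than C8-C1, 2.48 Å. Which of the two bonds has come further in the boron-bearing structure? At the transition state of the dimethoxyboryl member, C2-C5 is further along than C8-C1. And where do the saddle points lie along their paths? The transition state is early in both members.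

The atom that carries the group can be compared directly. On this carbon, the charge on C1 at the transition state of the dimethoxyboryl member, -0.12 e, is more positive than that at the transition state of the hydrogen member, -0.18 e. Elsewhere, the two members are about the same in the charge on C8, the charge on C2 and the charge on C5, all at the transition state.

Both drawn products hold the same bridged skeleton, and the dimethoxyboryl group stays on C1 in the second of them. At the end of the step, the reaction energy in electronic energy between the separate, relaxed molecules of the two sides at ωB97M-V/def2-TZVP//B3LYP-D3(BJ)/def2-SVP in the gas phase for the hydrogen member, -39.2 kcal/mol, is lower than that for the dimethoxyboryl member, -33.9 kcal/mol. The same two structures also carry barriers from the method of the geometry optimisation. The barrier in electronic energy above the separated molecules at B3LYP-D3(BJ)/def2-SVP in the gas phase for the dimethoxyboryl member, 14.7 kcal/mol, is lower than that for the hydrogen member, 19.6 kcal/mol.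

Does the C8-C1 distance at the transition state go along with the barrier in this pair?

In this pair the lower barrier in electronic energy above the separated molecules at ωB97M-V/def2-TZVP//B3LYP-D3(BJ)/def2-SVP in the gas phase goes with the longer C8-C1 distance at the transition state.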